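`CO[C:4]([CH:7]=[CH2:2])=[CH2:8].CC(=O)OC[CH:3]=[O:6]`

What does exchanging the acetoxymethyl group on C3 for a difluoromethyl group do to the barrier of this cycloaddition and to its transition state?

The reaction as drawn is `CO[C:4]([CH:7]=[CH2:2])=[CH2:8].CC(=O)OC[CH:3]=[O:6]>>CO[C:4]1=[CH:7][CH2:2][O:6][C@H:3](COC(C)=O)[CH2:8]1`, and the second member is `CO[C:4]([CH:7]=[CH2:2])=[CH2:8].FC(F)[CH:3]=[O:6]>>CO[C:4]1=[CH:7][CH2:2][O:6][C@@H:3](C(F)F)[CH2:8]1`. The diene `[CH2:2]=[CH:7][C:4](=[CH2:8])OC` carries its methoxy group on C4, an inner carbon, and its two ends are C8 and C2. In the aldehyde `CC(=O)OC[CH:3]=[O:6]` the acetoxymethyl group stands directly on C3, the carbonyl carbon; in `[O:6]=[CH:3]C(F)F` the difluoromethyl group stands on that same atom. The change therefore sits on an atom that gains a bond: C8-C3 forms, and C2-O6 closes the ring. C3-O6, C8-C4 and C7-C2 each drop to a single bond, and C4-C7 rises to a double bond. The product `COC1=CCO[C@H](COC(C)=O)C1` is a six-membered ring.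

The forecaster reasoned that the barrier would depend above all on how electrophilic C3 would be. Two fluorines on the carbon next to C3 should pull strongly and make C3 markedly more electrophilic. The ester oxygen of the acetoxymethyl group should also withdraw, but the forecaster judged its effect weaker, mistakenly placing it one atom further out, when it stands on the carbon next to C3 just as the fluorines do. The forecaster concluded that the difluoromethyl member would have the lower barrier, and it guessed a figure for the gap.

The level is ωB97M-V/def2-TZVP//B3LYP-D3(BJ)/def2-SVP in the gas phase, the energies are given in electronic energy and a barrier is counted from the separated molecules, unless something else is named. The blind forecast that the difluoromethyl member would have the lower barrier holds: the barrier in electronic energy above the separated molecules at ωB97M-V/def2-TZVP//B3LYP-D3(BJ)/def2-SVP in the gas phase for the difluoromethyl member, 15.7 kcal/mol, is lower than that for the acetoxymethyl member, 21.1 kcal/mol. Now the gap. The blind forecast of 2.5 kcal/mol for the gap by which the difluoromethyl member would lie below the other, both barriers taken in electronic energy above the separated molecules at ωB97M-V/def2-TZVP//B3LYP-D3(BJ)/def2-SVP in the gas phase, came out 2.9 kcal/mol too small. Read from one member to the other, the barrier in electronic energy above the separated molecules at ωB97M-V/def2-TZVP//B3LYP-D3(BJ)/def2-SVP in the gas phase of the acetoxymethyl member lies 5.4 kcal/mol above that of the difluoromethyl member.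

For the transition states, the bond orders are of Wiberg's kind, in the IAO basis and the charges are IAO charges, at B3LYP-D3(BJ)/def2-SVP. The transition state is early in both members. The group stands on C3. The bond to ask about next is C8-C3, beside C2-O6. C8-C3 is further along than C2-O6 at the transition state of the acetoxymethyl member, and at the transition state of the difluoromethyl member, C2-O6 is less advanced than C8-C3. On C8, the partner of C3 in the new bond, the acetoxymethyl member has a charge of -0.32 e on C8 at the transition state of the acetoxymethyl member, and the difluoromethyl member has a charge of -0.34 e on C8 at the transition state of the difluoromethyl member. The two members are about the same in the mean share of their change in bond order that the two forming bonds have made, the charge on C2, the charge on C3, the charge on O6 and the synchronicity, all at the transition state.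

Where the step ends is the remaining question: the reaction energy in electronic energy between the separate, relaxed molecules of the two sides at ωB97M-V/def2-TZVP//B3LYP-D3(BJ)/def2-SVP in the gas phase for the acetoxymethyl member, -28.3 kcal/mol, is higher than that for the difluoromethyl member, -34.4 kcal/mol. For the level used for the geometries, the barrier in electronic energy above the separated molecules at B3LYP-D3(BJ)/def2-SVP in the gas phase for the difluoromethyl member, 9.1 kcal/mol, is lower than that for the acetoxymethyl member, 13.7 kcal/mol.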